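I look at `C=[N:6][C@H:8](C)[CH2:9][NH:2]C` and start where the forecaster started. The forecaster pictured a fragmentation through four centres in one motion. The atoms are N6, C8, C9 and N2. I can read the bookkeeping off the drawing. C8-N6 breaks. C9-N2 breaks. N2-N6 forms. What leaves is `C=CC`, and what remains is `C=NNC`.

Now the reasoning toward a barrier. The forecaster reasoned that two strong sigma bonds would have to be given up while a bond between two nitrogens is forced shut across a small ring. It thought the methyl groups on C8 and on N2 would help only modestly. The forecaster concluded that the climb should cost a great deal.

Next, the geometry. The forecaster expected both breaking bonds to be substantially stretched at the saddle point, the amine-side bond included. It reasoned that the new bond between the nitrogens should still be long, since it would be only partly made.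

Then the position. The forecaster judged the products to be closed-shell and reasonably stable, so the step should not be strongly uphill. With all changing bonds expected roughly midway, it guessed a central transition state.

That is the forecast. I move on to the calculation, geometry before energy.

I take the ring of four reacting atoms bond by bond. I begin with the nitrogen pair. The optimised saddle point has N2-N6 measuring 1.57 Å at the transition state, on the way to N2-N6 measuring 1.33 Å at the product end of the path. The blind forecast of 1.95 Å for N2-N6 at the transition state is 0.38 Å longer than the calculated value.

I turn to the amine side. This bond starts with C9-N2 measuring 1.45 Å at the reactant end of the path. The saddle point shows C9-N2 measuring 1.54 Å at the transition state. On this length, the forecast of 2.05 Å for C9-N2 is 0.51 Å longer than the calculated value.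

The imine side remains. There I find C8-N6 measuring 1.46 Å at the reactant end of the path and then C8-N6 measuring 2.02 Å at the transition state. Side by side, C8-N6 at the transition state, 2.02 Å, is longer than C9-N2, 1.54 Å.

How far has each bond come? I need a convention here: by bond order is meant the Wiberg bond order in the IAO basis, by charge the IAO charge, at B3LYP-D3(BJ)/def2-SVP. With that fixed, N2-N6 stands at 69% of its change in bond order at the transition state. Next, C8-N6 stands at 52% of its change in bond order. For the amine side, C9-N2 stands at 17% of its change in bond order. That is less far along than the forecaster expected when it put all changing bonds roughly midway. I also note that along the path C9-N2 lags behind C8-N6. The overall figure: on average the three forming and breaking bonds stand at 46% of their change in bond order at the transition state. As to where the saddle point sits, the blind forecast that the transition state would be central holds: the saddle point is central.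

I check the charges on the two nitrogens. N2 carries a charge of -0.39 e on N2 at the reactant end of the path and a charge of -0.04 e on N2 at the transition state. N6 carries a charge of -0.25 e on N6 at the reactant end of the path and a charge of -0.20 e on N6 at the transition state.

Now the energies. The convention comes before them: barriers are counted from the minimum at the reactant end of the path; unless something else is named they are given in electronic energy, in the gas phase, at ωB97M-V/def2-TZVP//B3LYP-D3(BJ)/def2-SVP. The two ends of the path are separated by a 25.5 kcal/mol reaction energy in electronic energy between the minima at the two ends of the path at ωB97M-V/def2-TZVP//B3LYP-D3(BJ)/def2-SVP in the gas phase. At this level, the step is more uphill than the forecaster expected. How high is the climb? The calculation gives a barrier of 99.8 kcal/mol in electronic energy above the minimum at the reactant end of the path at ωB97M-V/def2-TZVP//B3LYP-D3(BJ)/def2-SVP in the gas phase. The blind forecast of 58.0 kcal/mol for the barrier in electronic energy above the minimum at the reactant end of the path at ωB97M-V/def2-TZVP//B3LYP-D3(BJ)/def2-SVP in the gas phase lies 41.8 kcal/mol under the calculated value.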